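`COC(=O)[CH:9]=[N+:8]=[N-:2].CO[C:5]#[CH:6]`

Five atoms, C9, N8, N2, C5 and C6, make up the ring in which the bonds change in `COC(=O)[CH:9]=[N+:8]=[N-:2].CO[C:5]#[CH:6]>>COC(=O)[C@H:9]1[N:8]=[N:2][C:5](OC)=[CH:6]1`. The first molecule is methyl diazoacetate, a diazo compound: C9 carries one hydrogen and the methyl ester group and is doubly bonded to N8, which bears a formal positive charge, while the terminal N2 bears a formal negative charge. Its partner is methoxyacetylene, a terminal alkyne whose triple bond joins C5 and C6: C5 carries the methoxy group through its oxygen, and C6 carries one hydrogen. Two new bonds form between the molecules, and none breaks. C9 closes onto C6 in the new bond C9-C6, and N2 closes onto C5 in the new bond N2-C5. C9-N8 drops to a single bond, and C6-C5 drops from a triple to a double bond. The product has a new ring of five atoms and carries neither formal charge; C9 now bears four single bonds, to its hydrogen, the ester carbon, N8 and C6. This reaction's class has a card (the numbers of one class's reactions, counted together), which rests on 48 reactions of our own computing; each is, as drawn, a 1,3-dipolar cycloaddition of a diazo compound to an alkyne; without exception they pair a diazo compound with a terminal alkyne; of each the card counts the path that bonds the substituted carbon of the alkyne to the nitrogen end of the dipole. From member to member of the card the group on the diazo carbon and the group on the triple bond change; as drawn they differ in nothing else. Measured from the separated molecules, every barrier here is an electronic energy at ωB97M-V/def2-TZVP//B3LYP-D3(BJ)/def2-SVP in the gas phase. On the card the middle eight tenths of the barriers run from 11.1 kcal/mol to 18.4 kcal/mol, around a median of 15.1 kcal/mol. With each member left out in turn, the median of the others misses its barrier by 2.2 kcal/mol on the mean and comes within two kcal/mol for 44% of them. Made without this reaction, the estimate is 15.1 kcal/mol. This reaction's own calculation finds a barrier of 18.9 kcal/mol. Held against the range that eight in ten of the card's barriers fill, this barrier lies over its upper end. Estimate and calculation lie 3.8 kcal/mol apart, the estimate too low; on the mean the card errs by 2.2 kcal/mol, so this miss is the larger. At the saddle point, in eight of ten of the card's reactions C9-C6 measures between 2.15 Å and 2.25 Å; the card's estimate is 2.21 Å, the calculated length 2.28 Å; in eight of ten of the card's reactions N2-C5 measures between 2.30 Å and 2.54 Å; the card's estimate is 2.39 Å, the calculated length 2.24 Å.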